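Take nothing on trust; read the drawing atom by atom: `C[Si](C)(C)/[CH:7]=[CH:8]/[CH2:6][SiH:4](C)C>>C[Si](C)(C)[C@H:7]([SiH:4](C)C)[CH:8]=[CH2:6]`. On the left, Si4 carries two methyl groups and one hydrogen, and it stands on the methylene carbon C6. C6 is joined to C8, and C8 is double-bonded to C7. C7 bears one hydrogen and a trimethylsilyl group. On the right, Si4 has the same two methyl groups and the same hydrogen, yet it stands on C7, so C7 now bears two silicon groups. C8 and C6 make up a vinyl group on C7.

As drawn, from left to right, this step is a 1,3-silyl shift of an allylsilane.

The bonds to watch can be read off as well. Si4-C7 forms. Si4-C6 breaks. C6-C8 rises to a double bond, and C8-C7 drops to a single bond. The trimethylsilyl group stays on C7 from one side of the drawing to the other. All of that concerns the two ends; the drawing carries no energy and no bond order, so the calculation has to speak for the stretch between them. The level is B3LYP-D3(BJ)/def2-SVP in the gas phase and the energies are given in electronic energy, unless something else is named; a barrier is counted from the minimum at the reactant end of the path. Bond orders are Wiberg bond orders in the IAO basis and charges are IAO charges.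

Take Si4 and its two carbons, C6 and C7. How far from each does Si4 stand at the opening of the stretch in which the bonds change? 2% into the stretch of the path in which the bonds change, the electronic energy at B3LYP-D3(BJ)/def2-SVP in the gas phase stands at 24.3 kcal/mol above the minimum at the reactant end of the path; Si4-C7 is 2.88 Å long (bond order 0.03), Si4-C6 is 1.94 Å long (0.77).

Next, the summit. How high is it? The calculation finds a barrier in electronic energy above the minimum at the reactant end of the path at B3LYP-D3(BJ)/def2-SVP in the gas phase that comes to 48.1 kcal/mol. Beside it stands a barrier in electronic energy above the minimum at the reactant end of the path at ωB97M-V/def2-TZVP//B3LYP-D3(BJ)/def2-SVP in the gas phase that comes to 46.5 kcal/mol.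

Where on the stretch does the transition state lie? The transition state comes at 50% of the stretch of the path in which the bonds change. Now check Si4 once more. How long are Si4-C7 and Si4-C6 there, and what bond order does each have? 50% into the stretch of the path in which the bonds change, the electronic energy at B3LYP-D3(BJ)/def2-SVP in the gas phase stands at 48.1 kcal/mol above the minimum at the reactant end of the path; Si4-C7 is 2.41 Å long (bond order 0.24), Si4-C6 is 2.38 Å long (0.23). At 50% of that stretch the path is not yet at its end: the energy there lies 48.8 kcal/mol above the minimum at the product end of the path. The step carries a reaction energy of -0.7 kcal/mol in electronic energy between the minima at the two ends of the path at B3LYP-D3(BJ)/def2-SVP in the gas phase.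

Do Si4-C6 and Si4-C7 change together or one after the other? Along the path Si4-C6 changes before Si4-C7. Where does each of the two pass the midpoint of its change? Si4-C6 reaches half of its change at 34% of the stretch of the path in which the bonds change, and Si4-C7 reaches half of its change at 64% of that stretch. The path runs in one stage.

How far have the bond changes come at the transition state? Judged by how far the bond changes have come at the transition state, 51% on average (under 40% early, over 60% late), the transition state is central; the per cent of the stretch says where it lies on the way, which is another measure.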